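How far along its path does the saddle point of this step lie, and where does that stand among the steps of its class?

Let us begin at the reactant end of the path, before any bond has started to change, and take the atoms one at a time. The reaction as drawn is `c1cc(C2CCC2)[n:5][c:7]([N:2]=[N+:4]=[N-:3])c1>>c1cc(C2CCC2)[n:5]2[n:3][n:4][n:2][c:7]2c1`. As drawn, from left to right, this step is an azide-tetrazole ring closure.

The reactant is `[N-:3]=[N+:4]=[N:2][c:7]1cccc(C2CCC2)[n:5]1`, a pyridine ring that carries two groups. Its ring nitrogen is N5. The ring carbon C7 stands next to N5 and bears the azide group, an open chain of three nitrogens. Within that group, N2 is the nitrogen bonded to C7, N4 is the central nitrogen with the formal positive charge, and N3 is the terminal nitrogen with the formal negative charge. The other ring neighbour of C7 is a plain ring carbon with one hydrogen on it.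

Now look to the other side of N5. The ring carbon next to N5 on that side carries the second group, a cyclobutyl group, which is a ring of four carbons attached through one of them. That ring carbon has no label, and as drawn it takes no part in the bond changes. The cyclobutyl group therefore stands one atom away from N5, at both ends of the path.

Next, walk along the connections from N5 to C7, on to N2, on to N4 and out to N3. That is a chain of five atoms, and its two ends are N5 and N3. The product is `c1cc(C2CCC2)[n:5]2[n:3][n:4][n:2][c:7]2c1`. Comparing the two drawings, the one new connection is N5-N3, which forms and closes the chain into a ring. The product holds a new five-membered ring with four nitrogens and one carbon, fused to the six-membered ring. The two rings share the atoms N5 and C7. No bond is drawn as breaking: every connection of the reactant is still there in the product. The formal charges on N4 and N3 are gone from the drawn product.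

A bond's progress is the share made of its change in Wiberg bond order from end to end of the path; the energies, electronic, in the gas phase, at B3LYP-D3(BJ)/def2-SVP, count from the minimum at the reactant end of the path. 19.7 kcal/mol up to the saddle point, +0.5 kcal/mol from end to end of the path. At the saddle point N5-N3 measures 2.00 Å (bond order 0.44). At the saddle point the forming bond has come 36% of its way; its class, 382 steps computed alike, has a median of 36%, with eight of ten from 23% to 39%: this step lies inside that span. Up to a reaction energy of +0.9 kcal/mol, their median, these steps make up the half with the lower reaction energies, with saddle points at a median of 25%; the other half at 38%: in this class the bonds have come less far at the saddle points of the steps with the lower reaction energies; this step is of the half with the lower reaction energies. The 87 classes computed alike, cut in three by their median reaction energies: in the most downhill third (-107.9 kcal/mol to -31.5 kcal/mol) the classes' saddle points lie at a median of 27%, in the middle third at 39%, in the third at the uphill end (-9.5 kcal/mol to +39.7 kcal/mol) at 51%; this step's class, at +0.9 kcal/mol, is of the last third; for related steps textbooks know this direction, the more downhill the earlier the saddle point, as the Hammond postulate. Within 13 points of the median of this step's class: there lie eight of ten or more of its steps, and so much a next step of the class has to allow for; less far the lower that next step's reaction energy. On the same geometries the more reliable ωB97M-V/def2-TZVP gives this step a reaction energy of -4.7 kcal/mol. In electronic energy the step is therefore downhill, not uphill. At ωB97M-V/def2-TZVP the median reaction energy for this step's class would be about -5 kcal/mol in place of +0.9 kcal/mol, so over half of the steps counted for it are downhill, not uphill.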